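Start with what is drawn. The reactant `CC[CH2:8]C[C:6]#[N:2]` is an open chain ending in a cyano group, carbon C6 triply bonded to nitrogen N2. One methylene sits next to C6, and beyond it comes C8, a chain carbon that carries an ethyl group and the hydrogen H8. With labels the change is `CC[CH2:8]C[C:6]#[N:2]>>CC[C@H:8]1C/[C:6]1=[N:2]/[H]`. In the product `[H]/[N:2]=[C:6]1/C[C@@H:8]1CC` a three-membered ring has appeared, made of C8, the methylene and C6, and N2 stands outside the ring, doubly bonded to C6 and carrying the former H8. Four things must happen. C8-C6 forms. N2-H8 forms. C8-H8 breaks. The triple bond of the cyano group becomes the double bond of an imine. The reacting atoms C8, H8, N2 and C6 make a ring of four atoms at the transition state.

What would one expect from the structures alone? The forecaster reasoned that the product pays for a small ring with a double bond hanging off it and for giving up the triple bond. It reasoned that the reactant chain pays nothing of the kind, so the step should cost a lot of energy. From that the forecaster concluded that the transition state would be late. On the sequence, the forecaster argued that the hydrogen must leave C8 before it can settle on nitrogen, so C8-H8 should change before N2-H8. It pictured the hydrogen transfer filling the ascent, and it expected the ring bond to tighten on the way down, so that the path would run in two stages over one saddle. Its figure for the barrier was expected to cover the ring penalty and the lost triple bond.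

Now walk along the path. Two conventions are needed beforehand: barriers are counted from the minimum at the reactant end of the path; unless something else is named they are given in electronic energy, in the gas phase, at B3LYP-D3(BJ)/def2-SVP. Also, charges are IAO charges and bond orders are Wiberg bond orders in the IAO basis.

The thing to look at near the reactant end is where H8 stands between its carbon and the nitrogen, and what distance separates the two ring carbons. The calculation gives that at 22% of the stretch of the path in which the bonds change the electronic energy at B3LYP-D3(BJ)/def2-SVP in the gas phase is 69.0 kcal/mol above the minimum at the reactant end of the path, with C8-C6 at 1.86 Å (bond order 0.13), N2-H8 at 1.83 Å (0.00), C8-H8 at 1.22 Å (0.74).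

Where is the top? According to the calculation, the transition state comes at 52% of the stretch of the path in which the bonds change. On the position of the saddle: the blind forecast that the transition state would be late does not hold: judged by how far the bond changes have come, the transition state is central.

How high is it? The calculation gives a barrier of 113.0 kcal/mol in electronic energy above the minimum at the reactant end of the path at B3LYP-D3(BJ)/def2-SVP in the gas phase. The second level, on the same geometries, gives a barrier of 114.6 kcal/mol in electronic energy above the minimum at the reactant end of the path at ωB97M-V/def2-TZVP//B3LYP-D3(BJ)/def2-SVP in the gas phase. On the height: the blind forecast of 82.0 kcal/mol for the barrier in electronic energy above the minimum at the reactant end of the path at B3LYP-D3(BJ)/def2-SVP in the gas phase came out 31.0 kcal/mol too low.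

What do the three bonds look like at the saddle itself? The calculation finds that at the transition state, C8-H8 is further along than C8-C6, and that C8-H8 is further along than N2-H8 at the transition state.

Past the top, the questions are the same: who owns H8, and what has become of the ring bond. The calculation gives that at 74% of the stretch of the path in which the bonds change the electronic energy at B3LYP-D3(BJ)/def2-SVP in the gas phase is 88.0 kcal/mol above the minimum at the reactant end of the path, with C8-C6 at 1.77 Å (bond order 0.74), N2-H8 at 1.08 Å (0.75), C8-H8 at 2.12 Å (0.01).

That leaves the timing of the bonds. In the calculation C8-H8 reaches half of its change at 38% of the stretch of the path in which the bonds change, while C8-C6 reaches half of its change at 58% of that stretch and N2-H8 reaches half of its change at 59% of that stretch. On the sequence of the two bonds to hydrogen: the blind forecast that C8-H8 would change before N2-H8 along the path has the numbers leaning in its favour: they put C8-H8 ahead, though not by enough on every measure for a firm call. On the shape of the path: the forecast that the path would run in two stages does not hold: the path has a single stage.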